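`Clc1ccccc1/[CH:6]=[CH:5]/[CH2:3][O:8][CH:1]=[CH2:4]`

Notes on this one, for later use. C4-C6 forms and O8-C3 breaks. Those are the only two connections that change in the drawing. In the same step, C1-O8 rises to a double bond, C3-C5 rises to a double bond, C4-C1 drops to a single bond, and C5-C6 drops to a single bond.

Starting material: `C=COC/C=C/c1ccccc1Cl`, labelled `Clc1ccccc1/[CH:6]=[CH:5]/[CH2:3][O:8][CH:1]=[CH2:4]`. It is an open-chain ether. O8 carries two carbon arms. The short arm is C1, a CH carbon, double-bonded to C4, a bare methylene end. The long arm starts at C3, a methylene carbon, and goes on to C5 and C6, which share a double bond drawn trans, with C3 and the aryl group on opposite sides. C5 carries one hydrogen. C6 carries one hydrogen and the aryl group.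

That aryl group is the only substituent on the reacting atoms. It is a benzene ring joined to C6 through one ring carbon, with a chlorine on the neighbouring ring carbon, ortho to C6.

Chain of reacting atoms: C4, C1, O8, C3, C5, C6. The new connection joins its two ends, and at the saddle point these atoms form a ring of six atoms, in a boat shape.

Product: `C=C[C@@H](CC=O)c1ccccc1Cl`, labelled `Clc1ccccc1[C@H:6]([CH2:4][CH:1]=[O:8])[CH:5]=[CH2:3]`. O8 is now the carbonyl oxygen of an aldehyde, with C1 as the aldehyde carbon. C4 is now a methylene link between C1 and C6. C5 and C3 make up a terminal alkene, with C3 as its methylene end. C6 is a stereocentre, drawn as one configuration, bearing hydrogen, the chlorinated aryl group, C4 and C5. The aryl group stays on C6 throughout, and the chlorine stays on its ring carbon.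

For this reaction's class there is a card, counted over 54 reactions that we computed ourselves; as drawn, each is a Claisen-type [3,3]-sigmatropic rearrangement of an allyl vinyl or allyl aryl ether, sulfide or amine, and each has a path that joins its two ends; all of them are computed here along the path that passes through a boat-shaped saddle point, start from a 6-substituted allyl vinyl ether, and vary in the (E) group on the end carbon of the allyl part. At ωB97M-V/def2-TZVP//B3LYP-D3(BJ)/def2-SVP in the gas phase, all energies are electronic; a barrier counts from the minimum at the reactant end of the path. The card's median barrier is 37.1 kcal/mol, and eight of ten of its barriers lie between 35.6 kcal/mol and 38.0 kcal/mol. The card's test on itself: each member is left out in turn and given the median of the others; the mean absolute error is 0.7 kcal/mol, and 93% of the estimates lie within two kcal/mol. This reaction's own estimate, made without it, is 37.1 kcal/mol. Computed for this reaction itself, the barrier is 37.0 kcal/mol. This barrier lies inside the span in which eight of ten of the card's barriers lie. The estimate came out 0.1 kcal/mol too high, a miss smaller than the card's mean error of 0.7 kcal/mol. At the saddle point, for C4-C6 eight of ten of the card's reactions have 2.40 Å to 2.48 Å, the card estimates 2.45 Å, and the calculation gives 2.47 Å; for O8-C3 eight of ten of the card's reactions have 1.98 Å to 2.08 Å, the card estimates 2.03 Å, and the calculation gives 2.05 Å. By how far its bonds have changed, this is a central transition state.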